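What sits on the reacting atoms here, and what stands next to them? Read the drawing: `COC(=O)[c:8]1nc[cH:3][n:7][n:1]1.c1csc([C:5]#[CH:2])c1>>COC(=O)[c:8]1nc[cH:3][c:5](-c2cccs2)[cH:2]1.[N:7]#[N:1]`. Start with the ring on the left, a triazine: six atoms, three of them nitrogen. C8 bears the methyl ester group, and its ring neighbours are N1 and the third ring nitrogen, the one with no label. C3 bears a hydrogen, and its ring neighbours are N7 and an unlabelled ring carbon that also bears a hydrogen. N1 and N7 are bonded to each other and bear no group. And the partner? It is an alkyne in which C2 bears a hydrogen and C5 bears a thiophene ring, joined through a ring carbon next to sulfur.

The step drawn here, read from left to right, is a Diels-Alder reaction of a triazine or pyridazine with an alkyne in which dinitrogen leaves in the same kinetic step. From the saddle point the path followed at this level leads down to the aromatic ring and dinitrogen and passes the bicyclic adduct's geometry without stopping at a minimum.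

Which bonds change between the labelled atoms? C8-C2 forms and C3-C5 forms: the two alkyne carbons join the two ring carbons across the triazine. C8-N1 breaks and N7-C3 breaks, and N1 and N7 leave as dinitrogen, in which N1-N7 rises to a triple bond. C2-C5 drops from a triple bond to a bond of the new ring. What is new in the product, `COC(=O)[c:8]1[cH:2][c:5](-c2cccs2)[cH:3]cn1`? A six-membered pyridine ring, with the ester group on C8, the thiophene ring on C5, and C2 between them bearing its hydrogen.

B3LYP-D3(BJ)/def2-SVP, gas phase, for energies, geometries and harmonic frequencies alike; in this class two molecules meet at the saddle point, and both barriers count from the separated molecules. A barrier with zero-point energy is the electronic barrier plus the change in the energy that vibrations retain at absolute zero. A correction of +0.4 kcal/mol leads from this step's barrier of 17.5 kcal/mol in electronic energy to 17.9 kcal/mol with zero-point energy. The class is counted over 40 steps: their median correction is +0.7 kcal/mol, and four in five of them fall between +0.4 kcal/mol and +1.1 kcal/mol; the step told here lies at the lower end of that range. With 0.7 kcal/mol added, the electronic barrier met the barrier with zero-point energy within 0.4 kcal/mol in at least four of five counted steps; the same serves for a further step of the class. This step's own sum, 18.2 kcal/mol, misses the computed 17.9 kcal/mol by 0.3 kcal/mol: inside the margin.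

How often such an estimate holds was counted on some computed cases of the class; for further cases it may hold less often.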